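The question is how high the barrier of the step `CC(C)/[CH:6]=[S+:9]/[O-:5].COC(=O)[CH:3]=[CH2:1]>>COC(=O)[C@@H:3]1[O:5][S:9][C@@H:6](C(C)C)[CH2:1]1` stands, and how far the bonds have come at its transition state.

At first sight of the structures the forecaster reasoned that the ester group would draw electron density out of the alkene and make C1 its more electrophilic end. The forecaster reasoned that the isopropyl group and the sulfur lone pair would push C6 into the role of the more nucleophilic terminus. The forecaster concluded that C6-C1 should lead. The forecaster argued that O5-C3 should lag because O5 would be the less nucleophilic end and C3 the more substituted carbon. The forecaster pictured C6-C1 as clearly the shorter of the two forming bonds at the transition state. The forecaster assumed that the ester group would help a moderately reactive sulfine unit. The forecaster judged that these two things should fix the height of the barrier above the complex. The forecaster concluded that one bond running ahead of a second, still open one should place the transition state central between complex and product.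

As drawn, from left to right, this step is a 1,3-dipolar cycloaddition of a sulfine (a thiocarbonyl oxide) to an alkene. Partner A is `CC(C)/[CH:6]=[S+:9]/[O-:5]`, which bears O5, C6 and S9, and partner B is `[CH2:1]=[CH:3]C(=O)OC`, which bears C1 and C3. In the drawn structures C6 carries the isopropyl group, C3 carries the ester group, and C1 is the unsubstituted methylene end of the alkene. S9 stands between C6 and O5, and it stays bonded to both in the product. Two bonds form, C6-C1 and O5-C3, and they close a five-membered ring of C1, C3, O5, S9 and C6. C6-S9 and C1-C3 each drop to a single bond.

The frontier orbitals of the isolated molecules are the first thing to look at. Partner A has the HOMO of partner A at -6.7 eV at B3LYP-D3(BJ)/def2-SVP and the LUMO of partner A at -1.9 eV at B3LYP-D3(BJ)/def2-SVP. Partner B has the HOMO of partner B at -7.6 eV at B3LYP-D3(BJ)/def2-SVP and the LUMO of partner B at -1.4 eV at B3LYP-D3(BJ)/def2-SVP. Across the pair, the gap from the HOMO of partner B to the LUMO of partner A at B3LYP-D3(BJ)/def2-SVP, 5.7 eV, is larger than the gap from the HOMO of partner A to the LUMO of partner B at B3LYP-D3(BJ)/def2-SVP, 5.2 eV.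

Next comes the geometry of the optimised saddle point, beginning with the carbon-carbon contact. The structure has a C6-C1 distance of 2.06 Å at the transition state. The forecast of 2.22 Å for C6-C1 is 0.16 Å longer than the calculated value. The carbon-oxygen contact measures an O5-C3 distance of 2.28 Å. The forecast of 2.50 Å for O5-C3 is 0.22 Å longer than the calculated value. For comparison, the closed ring has a C6-C1 distance of 1.55 Å at the product end of the path and an O5-C3 distance of 1.41 Å.

The energies come now, and unless something else is named, an energy here is an enthalpy at ωB97M-V/def2-TZVP on geometries from B3LYP-D3(BJ)/def2-SVP in the gas phase, and a barrier is counted from the complex of the two partners. The transition state computed for this step is the exo one. Each partner pays to reach the saddle-point geometry, and the electronic distortion energy of partner A at B3LYP-D3(BJ)/def2-SVP in the gas phase, 14.5 kcal/mol, is larger than that of partner B, 8.4 kcal/mol. Set against that cost stands an electronic interaction energy of -18.2 kcal/mol between the two distorted partners at the transition state at B3LYP-D3(BJ)/def2-SVP in the gas phase. The calculation gives a 4.6 kcal/mol barrier in electronic energy above the separated molecules at B3LYP-D3(BJ)/def2-SVP in the gas phase. The barrier that the question asks for comes to a 21.9 kcal/mol barrier in enthalpy above the complex of the two partners at ωB97M-V/def2-TZVP//B3LYP-D3(BJ)/def2-SVP in the gas phase. The blind forecast of 17.0 kcal/mol for the barrier in enthalpy above the complex of the two partners at ωB97M-V/def2-TZVP//B3LYP-D3(BJ)/def2-SVP in the gas phase lies 4.9 kcal/mol under the calculated value. The whole path carries a reaction energy of -26.1 kcal/mol in enthalpy between the minima at the two ends of the path at ωB97M-V/def2-TZVP//B3LYP-D3(BJ)/def2-SVP in the gas phase.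

What remains is the progress of the bonds, and by bond order is meant the Wiberg bond order in the IAO basis, by charge the IAO charge, at B3LYP-D3(BJ)/def2-SVP. The transition state carries a C6-C1 bond order of 0.48 at the transition state and an O5-C3 bond order of 0.28. Beside these it has a C6-S9 bond order of 1.26, a C1-C3 bond order of 1.46 and an S9-O5 bond order of 1.17. Along the path the bonds change in one stage, and along the path O5-C3 lags behind C6-C1. C6-C1 has covered 48% of the way to its product bond order at the transition state, and O5-C3 has covered 28% of the way to its product bond order. On average the two forming bonds stand at 38% of their change in bond order. On the position of the saddle point, the blind forecast that the transition state would be central does not hold: the saddle point is early.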